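`CCC[CH2:6][OH:1].Fc1cc(F)cc([N:7]=[CH2:2])c1>>CCC[CH:6]=[O:1].Fc1cc(F)cc([NH:7][CH3:2])c1`

`CCC[CH2:6][OH:1].CCC[N:7]=[CH2:2]>>CCC[CH:6]=[O:1].CCC[NH:7][CH3:2]`

Read from left to right, both reactions drawn here are of one class: each is an uncatalysed transfer of two hydrogens from an alcohol to an imine.

The 3,5-difluorophenyl member and the propyl member share their alcohol and their reacting bonds. The alcohol is butanol, `CCC[CH2:6][OH:1]`, a straight chain of four carbons ending in C6, which carries O1 and the hydrogen H6, while O1 carries H1. The partner in each member is an imine with a methylene end: C2 is doubly bonded to N7. Two hydrogens change hands. The bonds H6-C6 and O1-H1 break, and the bonds H6-C2 and H1-N7 form. C6-O1 rises to a double bond, and C2-N7 drops to a single bond.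

One group differs, and it sits directly on N7, a reacting atom that takes up H1. In the 3,5-difluorophenyl member, whose imine is `[CH2:2]=[N:7]c1cc(F)cc(F)c1`, N7 is attached to a phenyl ring with a fluorine on each of its two meta positions. In the propyl member, whose imine is `[CH2:2]=[N:7]CCC`, N7 is attached to the end carbon of a straight three-carbon chain.

Both members give the aldehyde butanal, `CCC[CH:6]=[O:1]`, with C6 and O1 as its carbonyl group. The other product is a secondary amine in which C2 has become a methyl group on N7 and H1 stays on N7: `CNc1cc(F)cc(F)c1` for the 3,5-difluorophenyl member, `CCCNC` for the propyl member.

Electronic energy and the level B3LYP-D3(BJ)/def2-SVP apply to every barrier here; the geometries come from the gas phase for both media; gaps of 1.0 kcal/mol or less are left uncalled; the zero of both barriers is the separated molecules.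

For the 3,5-difluorophenyl member the barrier in the gas phase is 14.2 kcal/mol, for the propyl member it is 18.3 kcal/mol; the 3,5-difluorophenyl member's is the lower by 4.1 kcal/mol.

The barriers in a conductor-like polarizable continuum model of toluene are 15.3 kcal/mol for the 3,5-difluorophenyl member and 19.0 kcal/mol for the propyl member: the two lie 3.7 kcal/mol apart, and the 3,5-difluorophenyl member has the lower barrier.

The change from the gas phase to the conductor-like model of toluene moves the 3,5-difluorophenyl member's barrier by +1.1 kcal/mol and the propyl member's by +0.7 kcal/mol: the gap (the propyl member's barrier less the 3,5-difluorophenyl member's) goes from +4.1 kcal/mol to +3.7 kcal/mol and so moves by 0.4 kcal/mol.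

Taking the counted pairs of the class together, 192 pairs of 189 reactions, 0.8 kcal/mol is the median size of a barrier's move and 0.2 kcal/mol that of a gap's; eight of ten gaps move by 0.4 kcal/mol or less; 103 of the pairs have a gap that is called in the gas phase: in the conductor-like model of toluene the order is kept in 88 of these, turned round in none and too close to call in 15; this pair is one of those counted.

Where a further pair of the class comes in, the gap in the gas phase carries over to the conductor-like model of toluene as it is, within 0.4 kcal/mol in eight cases of ten; the barriers themselves move at least twice as far: 0.8 kcal/mol in the median against 0.2 kcal/mol; none of these numbers says how accurate the continuum model is.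

For this pair the gap's move is 0.4 kcal/mol: within the 0.4 kcal/mol that covers eight cases of ten; and the order stands: the lower barrier is the 3,5-difluorophenyl member's in the gas phase and in the conductor-like model of toluene.

How often such an estimate holds was counted on some computed cases of the class; for further cases it may hold less often.

With the geometries unchanged, a better level, ωB97M-V/def2-TZVP, gives gas-phase barriers of 25.2 kcal/mol for the 3,5-difluorophenyl member and 29.3 kcal/mol for the propyl member.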